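The forecaster's first thought would fall on the ring in the drawn step: `c1ccc([C:7]2=[C:5](c3ncco3)[CH2:6][N:3]=[N:2][CH2:9]2)cc1>>c1ccc([C:7]([C:5](c2ncco2)=[CH2:6])=[CH2:9])cc1.[N:3]#[N:2]`. The ring has six members. C7 and C5 share its carbon-carbon double bond, N3 and N2 share its azo linkage, and the methylene carbons C6 and C9 tie the two units together. C7 carries a phenyl group and C5 an oxazolyl ring. On the right stand a diene with C6 and C9 as its methylene ends, and dinitrogen. C6-N3 and C9-N2 break. The step drawn here, read from left to right, is a retro-Diels-Alder loss of dinitrogen from a 3,6-dihydropyridazine to a diene.

What has to be decided by someone who holds only these structures? Where the transition state lies, how long the breaking bonds are there, and how high the barrier stands. The forecaster reasoned that a triple bond in free dinitrogen plus a conjugated diene should be far more stable than the azo ring. The forecaster concluded that the transition state should come early on so steep a path. It expected the two carbon-nitrogen bonds to be only partly stretched. The forecaster reasoned that both bonds start from methylene carbons and should stretch nearly in step. It expected a small asymmetry, with C9-N2 marginally longer on the phenyl side. It argued that the phenyl group should donate a bit more into the double bond developing at C9. The forecaster inferred that loss of dinitrogen from such rings should need only mild warming, and it judged the barrier from that.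

Each of these items can now be checked in turn. Does anything stand between the ring and the products? The path runs in one stage.

What, then, are the distances? The optimised reactant has C6-N3 at 1.50 Å at the reactant end of the path and C9-N2 at 1.50 Å. For the first of these bonds the saddle point has C6-N3 at 1.80 Å at the transition state. The forecast of 2.12 Å for C6-N3 is 0.32 Å longer than the calculated value. The second bond stands with C9-N2 at 1.92 Å. The forecast of 2.15 Å for C9-N2 is 0.23 Å longer than the calculated value.

A distance alone leaves open how much of each bond remains, and a second measure is needed. By bond order is meant the Wiberg bond order in the IAO basis, by charge the IAO charge, at B3LYP-D3(BJ)/def2-SVP. The two breaking bonds appear as C6-N3 with a bond order of 0.60 at the transition state and C9-N2 with a bond order of 0.52. Beside them the computed structure has C6-C5 with a bond order of 1.24, C7-C9 with a bond order of 1.32 and N2-N3 with a bond order of 2.38. And the link in the middle of the diene? There the calculation has C5-C7 with a bond order of 1.42.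

How far have the breaking bonds come? C6-N3 has made 37% of its change in bond order, and C9-N2 has made 45% of its change in bond order. On average the two breaking bonds stand at 41% of their change in bond order. The step as a whole comes with a synchronicity of 0.90 at the transition state. Where on the path does that place the saddle point? The blind forecast that the transition state would be early does not hold: this is a central transition state.

Has charge moved on the two nitrogen atoms? The calculation starts from N2 with a charge of -0.10 e at the reactant end of the path and N3 with a charge of -0.09 e. The saddle point has N2 with a charge of -0.06 e at the transition state and N3 with a charge of -0.05 e.

That leaves the energy, and a sceptic asks what each figure is counted from. Barriers are counted from the minimum at the reactant end of the path; unless something else is named they are given in electronic energy, in the gas phase, at ωB97M-V/def2-TZVP//B3LYP-D3(BJ)/def2-SVP. For the step as drawn, the calculation arrives at a -36.4 kcal/mol reaction energy in electronic energy between the minima at the two ends of the path at ωB97M-V/def2-TZVP//B3LYP-D3(BJ)/def2-SVP in the gas phase. What does a surrounding medium do to the climb? Going from the gas phase to the SMD (solvation model based on density) continuum model of toluene at B3LYP-D3(BJ)/def2-SVP, in electronic energy, raises the barrier, counted from the reactant at its lowest located minimum, by 1.8 kcal/mol. Going from the gas phase to the SMD (solvation model based on density) continuum model of acetonitrile at B3LYP-D3(BJ)/def2-SVP, in electronic energy, raises the barrier, counted from the reactant at its lowest located minimum, by 3.0 kcal/mol.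

And how high is the climb itself? On the geometries optimised at B3LYP-D3(BJ)/def2-SVP, the saddle point's and those of the minima on both sides, the barrier in electronic energy above the minimum at the reactant end of the path in the gas phase comes to 12.4 kcal/mol at B3LYP-D3(BJ)/def2-SVP, 10.6 kcal/mol at B3LYP-D3(BJ)/def2-TZVP, 14.0 kcal/mol at M06-2X/def2-TZVP, 18.1 kcal/mol at ωB97X-D/def2-SVP and 14.9 kcal/mol at ωB97M-V/def2-TZVP. The blind forecast of 23.0 kcal/mol for the barrier in electronic energy above the minimum at the reactant end of the path at ωB97M-V/def2-TZVP//B3LYP-D3(BJ)/def2-SVP in the gas phase lies 8.1 kcal/mol over the calculated value.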